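The sulfur ring in `CC(C)C[C:5]1=[C:8](C)[CH2:2][S@@:4](=O)[O:9][CH2:7]1` carries an isobutyl group on C5 and a methyl group on C8, the two carbons of its double bond. Beside them stand two methylene carbons: C2 is attached to C8 and bonded to S4, and C7 is attached to C5 and bonded to O9. S4 and O9 are joined, and S4 carries one further oxygen outside the ring. The ring as drawn has six atoms. Written out in full, the step is `CC(C)C[C:5]1=[C:8](C)[CH2:2][S@@:4](=O)[O:9][CH2:7]1>>CC(C)C[C:5]([C:8](C)=[CH2:2])=[CH2:7].O=[S:4]=[O:9]`. As drawn, from left to right, this step is a retro-hetero-Diels-Alder loss of sulfur dioxide from a sultine to a diene. Read from the drawing, C2-S4 and C7-O9 break in the same step. C2-C8, C5-C7 and O9-S4 each rise to a double bond, and C8-C5 drops to a single bond.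

The forecaster reasoned that a ring of this kind would lose sulfur dioxide on mild warming. The alkyl groups on C5 and C8 should steady the growing diene a little and should lower the barrier somewhat. The forecaster judged that the bonds lost would cost more than the new pi bonding and the stronger sulfur-oxygen bond would repay. The gain of a conjugated diene should offset part of that cost. It reasoned that the products would lie above the reactant on electronic energy alone.

Unless something else is named, barriers are counted from the reactant at its lowest located minimum and given in electronic energy, in the gas phase, at ωB97M-V/def2-TZVP//B3LYP-D3(BJ)/def2-SVP. This step's numbers are for its exo transition state, which lies above the endo one. The climb to the saddle point comes to a 27.9 kcal/mol barrier in electronic energy above the reactant at its lowest located minimum at ωB97M-V/def2-TZVP//B3LYP-D3(BJ)/def2-SVP in the gas phase. The blind forecast of 28.0 kcal/mol for the barrier in electronic energy above the reactant at its lowest located minimum at ωB97M-V/def2-TZVP//B3LYP-D3(BJ)/def2-SVP in the gas phase was 0.1 kcal/mol too high, which counts as a hit. The count has a second starting point in the minimum at the reactant end of the path. From there the calculation has a 25.4 kcal/mol barrier in electronic energy above the minimum at the reactant end of the path at ωB97M-V/def2-TZVP//B3LYP-D3(BJ)/def2-SVP in the gas phase.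

The level of theory is the next thing to vary. Level after level on the same structures (the saddle point and the minima on both sides, from B3LYP-D3(BJ)/def2-SVP), the barrier in electronic energy above the reactant at its lowest located minimum in the gas phase reads 22.7 kcal/mol at B3LYP-D3(BJ)/def2-SVP, 21.8 kcal/mol at B3LYP-D3(BJ)/6-31G(d), 28.1 kcal/mol at ωB97X-D/6-311+G(d,p), 31.3 kcal/mol at ωB97X-D/def2-SVP and 27.9 kcal/mol at ωB97M-V/def2-TZVP. The yardstick for each shift is the level that produced the geometries. Staying with that functional, set against B3LYP-D3(BJ)/def2-SVP, B3LYP-D3(BJ)/6-31G(d)//B3LYP-D3(BJ)/def2-SVP moves the barrier, counted from the reactant at its lowest located minimum, by 0.9 kcal/mol: the two values count as about the same; both barriers are in electronic energy in the gas phase. Moving to the other functional, set against B3LYP-D3(BJ)/def2-SVP, ωB97X-D/def2-SVP//B3LYP-D3(BJ)/def2-SVP raises the barrier, counted from the reactant at its lowest located minimum, by 8.6 kcal/mol; both barriers are in electronic energy in the gas phase. With its other basis set, set against B3LYP-D3(BJ)/def2-SVP, ωB97X-D/6-311+G(d,p)//B3LYP-D3(BJ)/def2-SVP raises the barrier, counted from the reactant at its lowest located minimum, by 5.4 kcal/mol; both barriers are in electronic energy in the gas phase.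

Solvent comes last, with two continuum models in each of two media. The first medium comes here. Going from the gas phase to a conductor-like polarizable continuum model of acetonitrile at B3LYP-D3(BJ)/def2-SVP, in electronic energy, moves the barrier, counted from the reactant at its lowest located minimum, by 0.7 kcal/mol: the two values count as about the same, and going from the gas phase to the SMD (solvation model based on density) continuum model of acetonitrile at B3LYP-D3(BJ)/def2-SVP, in electronic energy, moves the barrier, counted from the reactant at its lowest located minimum, by 0.4 kcal/mol: the two values count as about the same. The second medium comes next. Going from the gas phase to a conductor-like polarizable continuum model of toluene at B3LYP-D3(BJ)/def2-SVP, in electronic energy, moves the barrier, counted from the reactant at its lowest located minimum, by 0.4 kcal/mol: the two values count as about the same, and going from the gas phase to the SMD (solvation model based on density) continuum model of toluene at B3LYP-D3(BJ)/def2-SVP, in electronic energy, moves the barrier, counted from the reactant at its lowest located minimum, by 0.1 kcal/mol: the two values count as about the same.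

Last comes where the step leads. The step closes with a reaction energy that comes to 5.9 kcal/mol in electronic energy between the minima at the two ends of the path at ωB97M-V/def2-TZVP//B3LYP-D3(BJ)/def2-SVP in the gas phase. The path also carries a reaction energy that comes to 6.1 kcal/mol in electronic energy between the minima at the two ends of the path at B3LYP-D3(BJ)/def2-SVP in the gas phase. The separate molecules show a reaction energy that comes to 10.9 kcal/mol in electronic energy between the separate, relaxed molecules of the two sides at ωB97M-V/def2-TZVP//B3LYP-D3(BJ)/def2-SVP in the gas phase. The blind forecast of 9.0 kcal/mol for the reaction energy in electronic energy between the separate, relaxed molecules of the two sides at ωB97M-V/def2-TZVP//B3LYP-D3(BJ)/def2-SVP in the gas phase was 1.9 kcal/mol too low, which counts as a hit.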